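On seeing the structures, the forecaster thought of a neutral ring and a small radical. The step as drawn is `C(=O)(OC)c1c2c(sc1NC(c1cc(OC)[c:1](OC)[cH:3][cH:6]1)=O)CCCC2.[CH3:9]>>CO[C:1]1=C(C=C([CH:6][C@@H:3]1[CH3:9])C(Nc1c(C(=O)OC)c2c(CCCC2)s1)=O)OC`. The change drawn is an attack of a small carbon radical at a ring carbon of a six-membered aromatic ring. The substrate is an amide. One side of it is a five-membered ring with sulfur, fused to a further six-membered ring and bearing the ester group. The other side is a six-membered aromatic ring with two methoxy groups. C1 carries one of those methoxy groups, while C3 and C6 each carry a hydrogen. The new bond is C3-C9, and no bond breaks. In the drawn product C6-C3 turns into a single bond, and C3-C1 drops to a single bond too.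

The forecaster reasoned that the ring would give up its aromatic character at C3. It reasoned that the new sigma bond and the delocalised radical would repay that loss only in part. The forecaster expected spin on C1, on C6 and on the ring carbon between the methoxy-bearing and amide-bearing carbons. It thought the amide-bearing carbon would lie at a node. The carbonyl group should then offer little direct stabilisation, though it should make the ring slightly more electron-poor. That would suit a weakly nucleophilic methyl radical. The forecaster argued that the methoxy group on C1 would have only slight effects. It concluded that these influences would nearly cancel and that the electronic barrier would be close to that for simple benzene. The forecaster reasoned that two species combining into one would lose translational and rotational entropy, and that this loss should add to the free energy barrier. The forecaster reasoned that a reactive radical in an exothermic step would give an early transition state. The forming bond should be long there, with the ring only slightly puckered at C3.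

For the energies in this text, barriers count from the isolated molecules, as gas-phase free energy (298 K and 1 atm, low modes after Grimme). A neural network potential named OrbMol v2 provided energies and structures.

Bonding the methyl radical to C3 comes with a barrier of 21.7 kcal/mol. The blind guess of 17.0 kcal/mol for the barrier came out 4.7 kcal/mol too low. Next comes a 1.3 kcal/mol reaction energy, between the separated, relaxed molecules of both sides. One initial conformer underlies the barrier.

Now the geometry. The aromatic ring of the substrate has C6-C3 measuring 1.39 Å at the path's start and C3-C1 at 1.38 Å at the path's reactant end. The other side of the step has C3-C9 of length 1.55 Å at the path's product end, C6-C3 at 1.49 Å at the product end of the path and C3-C1 at 1.50 Å at the product end. Between these two pictures lies the structure with C6-C3 at 1.42 Å in the transition structure and C3-C1 at 1.41 Å in the transition structure. The new bond in that structure shows C3-C9 measuring 2.14 Å in the transition structure. The forecast of 2.30 Å for C3-C9 proved 0.16 Å too long. The potential was trained to match ωB97M-V in def2-TZVPD. One shift fitted to DFT on similar steps raised the energy of the separated reactants by four tenths of a kcal/mol.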